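The two partners are `N#C[C:4]#[N+:1][O-:7]` and `CN(C)/[CH:6]=[CH:9]/C#N`. In the first, a cyano group sits on C4, which is joined to N1, and N1 carries the terminal oxygen O7 with its formal negative charge. In the second, a dimethylamino group sits on C6 and a cyano group on C9. As drawn, C4-C9 forms and O7-C6 forms, and the product `CN(C)[C@H]1ON=C(C#N)[C@@H]1C#N` holds a ring of five atoms.

From these substituents the forecaster reasoned that the alkene would be polarised along its length, with C9 as its nucleophilic end and C6 as its electrophilic end. It reasoned that the cyano group on C4 would make that carbon electrophilic, while O7 would stay the nucleophilic end of its partner. Each new bond would then pair a nucleophilic atom with an electrophilic one, so the forecaster expected a small barrier. For the reaction energy the forecaster argued that trading pi bonds for two sigma bonds should release a great deal of energy. It thought that the lost conjugation of the alkene and of the cyano group on C4 would offset a minor share of that.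

A convention is needed at this point: unless something else is named, an energy here is an electronic energy at ωB97M-V/def2-TZVP on geometries from B3LYP-D3(BJ)/def2-SVP in the gas phase, and a barrier is counted from the separated molecules. For the saddle point, whose reacting atoms form a ring of five, the calculation finds a 10.5 kcal/mol barrier in electronic energy above the separated molecules at ωB97M-V/def2-TZVP//B3LYP-D3(BJ)/def2-SVP in the gas phase. On the height of that climb, the blind forecast of 6.0 kcal/mol for the barrier in electronic energy above the separated molecules at ωB97M-V/def2-TZVP//B3LYP-D3(BJ)/def2-SVP in the gas phase was 4.5 kcal/mol too low. The blind forecast of -42.0 kcal/mol for the reaction energy in electronic energy between the separate, relaxed molecules of the two sides at ωB97M-V/def2-TZVP//B3LYP-D3(BJ)/def2-SVP in the gas phase was 0.6 kcal/mol too low, which counts as a hit.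

The same saddle point can be quoted in other kinds of energy. Zero-point energy is the vibrational energy that a molecule keeps even in its lowest vibrational state. Its inclusion leads to a 10.4 kcal/mol barrier in electronic energy with zero-point energy above the separated molecules at ωB97M-V/def2-TZVP//B3LYP-D3(BJ)/def2-SVP in the gas phase. The enthalpy version is a 10.1 kcal/mol barrier in enthalpy above the separated molecules at ωB97M-V/def2-TZVP//B3LYP-D3(BJ)/def2-SVP in the gas phase. With the free energy the picture changes: going from electronic energy to free energy (harmonic, 1 atm) at B3LYP-D3(BJ)/def2-SVP in the gas phase raises the barrier, counted from the separated molecules, by 10.7 kcal/mol. The corresponding value is a 21.2 kcal/mol barrier in free energy (harmonic, 1 atm) above the separated molecules at ωB97M-V/def2-TZVP//B3LYP-D3(BJ)/def2-SVP in the gas phase. Treating the low modes differently yields a 22.0 kcal/mol barrier in free energy (low modes after Grimme, 1 atm) above the separated molecules at ωB97M-V/def2-TZVP//B3LYP-D3(BJ)/def2-SVP in the gas phase, and changing the standard state as well yields a 20.1 kcal/mol barrier in free energy (low modes after Grimme, 1 M) above the separated molecules at ωB97M-V/def2-TZVP//B3LYP-D3(BJ)/def2-SVP in the gas phase.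

There remains the starting point of the count. The two partners form a complex on their way to the saddle point, and from there the computed climb is a 16.6 kcal/mol barrier in electronic energy above the complex of the two partners at ωB97M-V/def2-TZVP//B3LYP-D3(BJ)/def2-SVP in the gas phase. In free energy the count from this complex comes to a 17.7 kcal/mol barrier in free energy (low modes after Grimme, 1 M) above the complex of the two partners at ωB97M-V/def2-TZVP//B3LYP-D3(BJ)/def2-SVP in the gas phase. At the level of the geometries, counted from the complex of the two partners the barrier in electronic energy at B3LYP-D3(BJ)/def2-SVP in the gas phase is 7.5 kcal/mol higher than counted from the separated molecules. One caution: in a basis of this size each partner borrows the other's basis functions once the two are close, which lowers the complex and the transition state by a few kcal/mol against the separated molecules (basis-set superposition).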